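`C[C:9]#[N+:5][N-:8][C:7](c1ccc(F)cc1)=[C:1](C)[CH3:2]`

You need two bonds here, H2-C9 to be made and H2-C2 to be broken, and you can read both off the drawing: `C[C:9]#[N+:5][N-:8][C:7](c1ccc(F)cc1)=[C:1](C)[CH3:2]>>C/[CH:9]=[N:5]/[N:8]=[C:7](/c1ccc(F)cc1)[C:1](C)=[CH2:2]`. As drawn, from left to right, this step is a [1,6] shift of hydrogen from a methyl group, cis to the dipole on the far carbon of the vinyl group, to the nitrile carbon of an N-vinyl nitrile imine, giving an azine. This shift is one of two rival steps of this nitrile imine, and this calculation does not show it to beat the other, ring closure to a 4H-pyrazole.

What stands on the left? One molecule, the nitrile imine, with a formal positive charge on N5 and a formal negative charge on N8. C7 carries the fluorophenyl group. What stands on the right? One molecule again, the azine, with no formal charge on any atom. Now ask what sits at the two carbons that share H2 between them. On the left, C2 is a methyl carbon with three hydrogens, H2 among them; on the right, it is a methylene end with two. C9 carries a methyl group on both sides and has no hydrogen on the left; on the right, H2 is its one hydrogen. How far apart are they as drawn? Count along the chain: C2, C1, C7, N8, N5, C9, six atoms from end to end. And what do the bonds of that chain do? C2-C1 rises to a double bond. C1-C7 drops to a single bond. C7-N8 rises to a double bond. N5-C9, a triple bond on the left, is a double bond on the right.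

A reaction energy here is the product side's energy less the reactant side's, taken between the reactant and the product, each at its lowest located minimum; everything here is at B3LYP-D3(BJ)/def2-SVP in the gas phase, the geometries and harmonic frequencies too; the class is one in which one molecule becomes another. The correction of this step is +0.6 kcal/mol: its reaction energy is -21.2 kcal/mol in electronic energy and -20.6 kcal/mol with zero-point energy. Zero-point energy is what vibrations hold even at absolute zero, and the correction is its change from the reactant side to the product side; no molecule is gained or lost here, so the correction reflects stiffer or softer vibrations, not more or fewer of them. Leaving the class aside and counting all 17,607 computed steps in which one molecule becomes another, none larger than 26 non-hydrogen atoms, the corrections have their median at 0.0 kcal/mol; -0.9 kcal/mol to +1.9 kcal/mol holds four in five; where no class is known, the rule by the count of molecules adds nothing to the electronic reaction energy; keep a margin of 1.9 kcal/mol. The 99 steps counted for this class have their median correction at +0.7 kcal/mol, and four in five of the corrections lie between +0.3 kcal/mol and +1.0 kcal/mol; the step told here stands inside that range. The class's own rule puts the reaction energy with zero-point energy of a further step of the class at its electronic reaction energy plus 0.7 kcal/mol, margin 0.4 kcal/mol, that range's farthest reach from its median, which covers at least four in five of the counted steps; what the margin covers is the correction's spread, not the error of a reaction energy; this class's margin exceeds half of its median correction (0.4 kcal/mol against 0.7 kcal/mol): four in five counted steps are corrected the same way, by anything from +0.3 kcal/mol to +1.0 kcal/mol, so the class's rule gives the sign rather than the amount. Worked on this step, the rule by the count of molecules keeps -21.2 kcal/mol; the calculation has -20.6 kcal/mol; the two lie 0.6 kcal/mol apart, inside the count's margin of 1.9 kcal/mol. By the class's median, -21.2 kcal/mol plus 0.7 kcal/mol, the estimate for this step is -20.5 kcal/mol: a gap of 0.1 kcal/mol to the computed -20.6 kcal/mol, inside the class's margin of 0.4 kcal/mol; here the class's rule comes nearer.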